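The case is a purinyl amide of a benzoate ester: `COC(=O)c1cc[cH:3][c:1]([C:9]([NH:2][c:5]2c3c(nc[nH:8]3)nc[n:7]2)=[O:4])c1`. Starting from the methyl ester, the structure runs through the ester carbonyl into a benzene ring, where C1, meta to the ester, carries the amide carbon C9 and its oxygen O4. C9 is bonded to N2, which holds H2 and the purine carbon C5. C5 sits beside the ring nitrogen N7, and the fusion carbon next to C5 carries the imidazole nitrogen that bears H8. The moving part is the bond C9-N2. What happens here is a turn around the bond from carbon to nitrogen of an N-aryl amide. Start and end are drawn alike, and the turn about that bond is all that separates them. A neural network potential named OrbMol v2 yielded the energies and geometries.

The forecaster read C9-N2 as an amide bond whose turning broke the donation of electrons from N2 into the carbonyl, and judged that the electron-poor purine on N2 competed for those electrons and softened the barrier somewhat. The start, with H2 beside O4, struck the forecaster as the disfavoured form of a secondary amide, crowded and twisted, with the purine pushed against the benzoate ring. The end, with C5 beside O4, looked like the usual arrangement, and there H8 on the imidazole nitrogen could reach O4 and complete a hydrogen-bonded ring absent from the start. The forecaster therefore placed the end clearly downhill, by the customary gap between the two amide forms plus most of a hydrogen bond. The barrier, counted from the high-lying form, was judged smaller than that of a stable amide, and the weakened donation pushed it down further, while partial relief of crowding and early contact with H8 might have helped a little. At the saddle, the forecaster pictured N2 going pyramidal and the axis stretching as the donation was lost.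

The energies come first. Counting starts at the starting form, in gas-phase electronic energy. The profile holds a climb of 9.4 kcal/mol to the saddle point and 20.7 kcal/mol for the reverse step. The path was followed from a single initial conformer. On the barrier the forecaster named 13.0 kcal/mol, which is 3.6 kcal/mol too high. The end lies 11.3 kcal/mol below the start. The guess for the end minus the start, -9.0 kcal/mol, lay 2.3 kcal/mol too high.

The geometry begins with the groups on N2. The side of O4 is held by H2 in the first minimum and by C5 in the second minimum. The torsion O4-C9-N2-H2 runs from about 5° through 82° at the saddle point to about -170°, and at the transition state the torsion angle O4-C9-N2-C5 comes to -59°; it is about -150° in the first minimum and about 0° in the second minimum. At the saddle point both groups on N2 lean toward O4, one on each face of the carbonyl plane. The bonds of the amide follow. At the saddle point C9-N2 comes to 1.46 Å; it is 1.40 Å in the first minimum and 1.36 Å in the second minimum. The guess for the axis at the transition state, 1.44 Å, came out 0.02 Å too short. The sum of the three bond angles at N2 reads about 350° at the transition state, against 354° in the first minimum and 360° in the second minimum. C9-O4 comes to 1.20 Å in the transition state, against 1.21 Å in the first minimum and 1.22 Å in the second minimum. The neighbouring single bonds need reading too. A turn about C1-C9 comes with the motion, and the departure from flat about C1-C9 goes from about 30° in the first minimum to about 5° at the transition state and to about 30° in the second minimum. N2-C5 turns as well on the way, and the departure from flat about N2-C5 is about 20° in the first minimum, about 30° at the transition state and about 5° in the second minimum. The potential imitates ωB97M-V in def2-TZVPD. The contact named in the forecast completes the geometry: at the saddle point H8···O4 is 5.0 Å; it is 5.0 Å in the first minimum and 1.9 Å in the second minimum. Only one of the two ways over the top was followed.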